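At the reactant end of the path no bond has started to change, and there are two separate molecules to look at, `O=c1cccc(C(F)(F)F)o1` and `C#CSC`. With the reacting atoms labelled, the step as drawn runs `O=c1o[c:4](C(F)(F)F)[cH:5][cH:8][cH:2]1.CS[C:1]#[CH:7]>>CS[C:1]1=[CH:7][C@@H:2]2C(=O)O[C@@:4]1(C(F)(F)F)[CH:5]=[CH:8]2`. The step drawn here, read from left to right, is a Diels-Alder reaction of a 2-pyrone with an alkyne.

The first molecule is a six-membered ring of five carbons and one oxygen, with a carbonyl group on the carbon to one side of that oxygen and a trifluoromethyl group on the carbon to its other side. Going round the ring from the trifluoromethyl carbon, the labelled atoms are C4, C5, C8 and C2, and C2 is the one bonded to the carbonyl carbon. Drawn with localised bonds, the ring has double bonds at C2-C8 and C5-C4, with the single bond C8-C5 between them. C4 carries the trifluoromethyl group and the ring oxygen. C2 carries a hydrogen and sits next to the carbonyl carbon. C5 and C8 each carry a hydrogen. The second molecule is a terminal alkyne: C1 carries a sulfur with a methyl group on it, and C7 carries a hydrogen.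

Two bonds form. C2-C7 joins the hydrogen-bearing alkyne carbon to the ring carbon beside the carbonyl group, and C4-C1 joins the sulfur-bearing alkyne carbon to the ring carbon with the trifluoromethyl group. The new bond C4-C1 links the two carbons that carry groups other than hydrogen, while the new bond C2-C7 links two carbons that each carry a hydrogen. No bond breaks in this step, and every atom of both molecules is still there in the product. C2-C8 drops to a single bond, C5-C4 drops to a single bond, and C8-C5 rises to a double bond. C7-C1, the triple bond of the alkyne, is a double bond in the product.

The product is a bicycle with C2 and C4 as its bridgeheads, linked by three bridges of two atoms each: C7 and C1 with their double bond, C8 and C5 with theirs, and the carbonyl carbon with the ring oxygen, which remain an ester link.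

Counted from the complex of the two partners, the energies are electronic, at B3LYP-D3(BJ)/def2-SVP in the gas phase; how far a bond has come is measured by the share made of its change in Wiberg bond order from end to end of the path. The step has a barrier of 24.8 kcal/mol and a reaction energy of -31.6 kcal/mol. At the saddle point C2-C7 measures 2.14 Å (bond order 0.36) and C4-C1 measures 2.38 Å (bond order 0.27). The 157 steps of its class, computed alike, have a median of 33% for how far the two forming bonds have come at the saddle point, and eight of ten lie between 31% and 35%; here it is 33% on the mean: this step lies inside that span. Halved at the median of their reaction energies, -31.9 kcal/mol, these steps show a median of 32% at the saddle points of the more downhill half and of 34% in the other half: in this class the bonds have come less far at the saddle points of the more downhill steps; this step is of the less downhill half. Beside two other classes computed alike, from the most downhill on, each with its median reaction energy and the median of how far the bonds have come at its saddle points: an epoxidation of an alkene by a peracid (the Prilezhaev reaction), 177 steps: -53.6 kcal/mol, 27%; this step's class, 157 steps: -31.9 kcal/mol, 33%; a loss of carbon dioxide from a 1,3,4-oxadiazol-2(3H)-one to a nitrile imine, 89 steps: +38.3 kcal/mol, 70%. On a next step of this step's class allow for 2 points to either side of the class's median: eight of ten or more of its steps lie within that; less far the more downhill that next step is.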